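Student: How close can one come to the transition state of this fragmentation with nothing but the drawn structures to go on?

Let us begin with what the forecaster could see. It had the reactant `O=CCCCO`, the two products `C=O` and `OC1CC1`, the list of bonds that change, and the method to be used. It had no energy, no length and no bond order from any calculation.

With labels the step is `C([CH:8]=[O:7])[CH2:3][CH2:6][OH:4]>>[O:4]=[CH2:6].C1[CH:8]([OH:7])[CH2:3]1`. C3-C8 forms and closes the three-membered ring. O7-H4 forms on the former aldehyde oxygen. C6-C3 breaks, and O4-H4 breaks as well. C6 and O4 leave as one fragment. The atoms H4, O4, C6, C3, C8 and O7 make up a ring of six at the transition state.

Now the reasoning. The forecaster reasoned that the bonds exchanged would roughly cancel, and that the small ring in the product should place the products above the reactant. It argued that a carbon-carbon single bond would have to be stretched while a hydrogen moves between two oxygens in an awkward loop. On that ground it expected a costly climb and guessed a value for it. The forecaster inferred that a step of this kind should have a transition state that looks like the products. It therefore expected C3-C8 to be on the way to a bond. It also expected H4 to sit close to O7, at a distance only slightly beyond that of a normal hydroxyl group.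

Then comes the calculation, geometry first. The saddle point shows lengths of 1.87 Å for C3-C8 and 1.16 Å for O7-H4 and 2.12 Å for C6-C3 and 1.24 Å for O4-H4 at the transition state. For reference, the ends of the path have C3-C8 at 1.51 Å at the product end of the path and O7-H4 at 0.97 Å. The saddle point has a single imaginary frequency of 1069i cm-1, and of the stretching of the four forming and breaking bonds in the imaginary mode, O4-H4 makes up 52%, while of the stretching of the four forming and breaking bonds in the imaginary mode, O7-H4 makes up 44%.

How far along is each bond? A word on definitions is needed here: the charges are IAO charges and the bond orders are of Wiberg's kind, in the IAO basis, at B3LYP-D3(BJ)/def2-SVP. By that count C3-C8 has made 50% of its change in bond order at the transition state, and O7-H4 has made 54% of its change in bond order. For the two bonds that break, C6-C3 has made 55% of its change in bond order, and O4-H4 has made 55% of its change in bond order. The calculation finds that on average the four forming and breaking bonds stand at 54% of their change in bond order. As for the course of the reaction, the path has a single stage.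

The energies need their convention: energies are given in electronic energy at ωB97M-V/def2-TZVP//B3LYP-D3(BJ)/def2-SVP in the gas phase, unless something else is named, and a barrier is counted from the minimum at the reactant end of the path. The calculation gives a barrier of 64.6 kcal/mol in electronic energy above the minimum at the reactant end of the path at ωB97M-V/def2-TZVP//B3LYP-D3(BJ)/def2-SVP in the gas phase. Between the two ends it gives a reaction energy of 33.2 kcal/mol in electronic energy between the minima at the two ends of the path at ωB97M-V/def2-TZVP//B3LYP-D3(BJ)/def2-SVP in the gas phase.

Now the verdicts, one guess at a time. On the height of the climb: the blind forecast of 58.0 kcal/mol for the barrier in electronic energy above the minimum at the reactant end of the path at ωB97M-V/def2-TZVP//B3LYP-D3(BJ)/def2-SVP in the gas phase came out 6.6 kcal/mol too low. On the new carbon-carbon bond: the blind forecast of 2.05 Å for C3-C8 at the transition state came out 0.18 Å too long. On the hydrogen and its new oxygen: the forecast of 1.20 Å for O7-H4 came out 0.04 Å too long, which counts as a hit. On the place of the saddle point along the path: the blind forecast that the transition state would be late does not hold: the saddle point is central.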